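`C=C/[CH:1]=[CH:9]\[CH:7]=[CH:3]/[CH2:8]C(N)=O>>C=C[CH2:1]/[CH:9]=[CH:7]\[CH:3]=[CH:8]\C(N)=O`

`C=C/[CH:1]=[CH:9]\[CH:7]=[CH:3]/[CH2:8]c1ccoc1>>C=C[CH2:1]/[CH:9]=[CH:7]\[CH:3]=[CH:8]\c1ccoc1`

As drawn, from left to right, either reaction is a [1,5]-sigmatropic hydrogen shift.

Same in both: an open chain of seven carbons, with a vinyl group on C1, double bonds at C9-C1 and C3-C7, and a saturated end at C8 that carries H8. The three double bonds of the chain run in a row, each joined to the next by a single bond, and C8 is attached to C3. The bond changes are also the same in both: the H8-C1 bond forms and the H8-C8 bond breaks, so H8 passes from one end of the stretch C1, C9, C7, C3, C8 to the other. In the same step, C8-C3 rises to a double bond and C7-C9 rises to a double bond, while C3-C7 drops to a single bond and C9-C1 drops to a single bond.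

The one change is the group on C8. The carbamoyl member has a carbamoyl group there, an amide bonded through its carbonyl carbon; the 3-furyl member has a 3-furyl group, a furan ring bonded through a ring carbon. In both, the group sits directly on a reacting atom, the one that gives up H8. Each product is a diene running from C9 to C8 with the group on its end carbon, and a methylene, C1, links this diene to the vinyl group.

Both levels use one set of geometries, optimised at B3LYP-D3(BJ)/def2-SVP; two barriers that lie 1.0 kcal/mol or less apart count as too close to call; all barriers here are electronic energies in the gas phase; a barrier means, for both members, the height above the reactant at its lowest located minimum.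

The carbamoyl member comes to a barrier of 40.0 kcal/mol at B3LYP/def2-SVP, the 3-furyl member to one of 39.3 kcal/mol: 0.7 kcal/mol apart, and so too close to call.

At B3LYP-D3(BJ)/def2-SVP, the carbamoyl member has a barrier of 37.6 kcal/mol and the 3-furyl member one of 36.4 kcal/mol: the two lie 1.2 kcal/mol apart, and the 3-furyl member has the lower barrier.

The change from B3LYP/def2-SVP to B3LYP-D3(BJ)/def2-SVP moves the carbamoyl member's barrier by -2.4 kcal/mol and the 3-furyl member's by -2.9 kcal/mol; with its sign, as the 3-furyl member's barrier less the carbamoyl member's, the gap reads -0.7 kcal/mol and then -1.2 kcal/mol: a move of 0.5 kcal/mol.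

Among 243 counted pairs that 139 reactions of the class form, by size, the median move is 2.5 kcal/mol for a barrier and 0.3 kcal/mol for a gap, and eight gaps of ten move by 0.8 kcal/mol or less; of the 113 pairs with a called gap at B3LYP/def2-SVP the order is the same at B3LYP-D3(BJ)/def2-SVP for 99, the other way round for 1 and too close to call for 13; this pair is among those counted.

Where a further pair of the class comes in, carry the gap over from B3LYP/def2-SVP to B3LYP-D3(BJ)/def2-SVP unchanged and allow 0.8 kcal/mol, which covers eight cases of ten; a single barrier is another matter: its median move, 2.5 kcal/mol, is at least twice the gap's, 0.3 kcal/mol; these numbers leave aside how near either level comes to the truth.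

This pair's gap moves by 0.5 kcal/mol, within the allowance of 0.8 kcal/mol; the order of the two is too close to call at B3LYP/def2-SVP and called at B3LYP-D3(BJ)/def2-SVP, with the 3-furyl member the lower.

How often such an estimate holds was counted on some computed cases of the class; for further cases it may hold less often.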